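How high is the barrier of the step `Cl[C:1]#[N+:5][O-:3].CC(C)(C)[C:8]#[CH:4]>>CC(C)(C)[c:8]1[o:3][n:5][c:1](Cl)[cH:4]1`, and how does that number depend on what is counted?

Chlorine sits on C1, the carbon of the nitrile oxide, and C1 is bonded to N5, which carries O3. On the alkyne, the tert-butyl group sits on C8, and C4, the other end of the triple bond, carries a hydrogen. Two bonds form, C1-C4 and O3-C8, so the atoms C1, N5, O3, C8 and C4 close a ring of five. As drawn, from left to right, this step is a 1,3-dipolar cycloaddition of a nitrile oxide to an alkyne.

How high does the saddle point stand above the separated molecules? How far does that figure move from one kind of energy to the next, from one level to another, and on passing to a solvent?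

What follows is electronic energy at ωB97M-V/def2-TZVP on geometries from B3LYP-D3(BJ)/def2-SVP in the gas phase, with each barrier counted from the separated molecules, wherever nothing else is named. For the bare electronic energy, the calculation finds a 9.8 kcal/mol barrier above the separated molecules, in electronic energy at ωB97M-V/def2-TZVP//B3LYP-D3(BJ)/def2-SVP in the gas phase.

The next kind of energy brings in the zero-point motion, and the step then has a 10.4 kcal/mol barrier above the separated molecules, in electronic energy with zero-point energy at ωB97M-V/def2-TZVP//B3LYP-D3(BJ)/def2-SVP in the gas phase. Next in line stands a 9.6 kcal/mol barrier above the separated molecules, in enthalpy at ωB97M-V/def2-TZVP//B3LYP-D3(BJ)/def2-SVP in the gas phase.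

The free energy of activation is the difference in free energy, enthalpy minus temperature times entropy, between the saddle point and the starting molecules in their standard state. In its plain form, this quantity comes to a 22.7 kcal/mol barrier above the separated molecules, in free energy (harmonic, 1 atm) at ωB97M-V/def2-TZVP//B3LYP-D3(BJ)/def2-SVP in the gas phase. Changing the treatment of the low modes leads to a 22.0 kcal/mol barrier above the separated molecules, in free energy (low modes after Grimme, 1 atm) at ωB97M-V/def2-TZVP//B3LYP-D3(BJ)/def2-SVP in the gas phase. Going back to the plain form and changing the standard state leads to a 20.8 kcal/mol barrier above the separated molecules, in free energy (harmonic, 1 M) at ωB97M-V/def2-TZVP//B3LYP-D3(BJ)/def2-SVP in the gas phase. With both changes made, the step has a 20.1 kcal/mol barrier above the separated molecules, in free energy (low modes after Grimme, 1 M) at ωB97M-V/def2-TZVP//B3LYP-D3(BJ)/def2-SVP in the gas phase.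

Now the geometries stay fixed and the level changes: one set of structures, the saddle point and the minima on both sides as optimised at B3LYP-D3(BJ)/def2-SVP, gives a barrier in electronic energy above the separated molecules in the gas phase of 4.5 kcal/mol at B3LYP-D3(BJ)/def2-SVP, 12.4 kcal/mol at M06-2X/def2-TZVP, 7.5 kcal/mol at PBE0-D3(BJ)/def2-TZVP, 9.1 kcal/mol at ωB97X-D/def2-SVP and 9.8 kcal/mol at ωB97M-V/def2-TZVP. Taking the other levels in turn against the one that supplied the geometries, with B3LYP-D3(BJ)/def2-SVP as the reference, M06-2X/def2-TZVP//B3LYP-D3(BJ)/def2-SVP gives a barrier, counted from the separated molecules, that is 7.9 kcal/mol higher, in electronic energy in the gas phase. In the same comparison, with B3LYP-D3(BJ)/def2-SVP as the reference, PBE0-D3(BJ)/def2-TZVP//B3LYP-D3(BJ)/def2-SVP gives a barrier, counted from the separated molecules, that is 3.0 kcal/mol higher, in electronic energy in the gas phase. The third comparison runs likewise: with B3LYP-D3(BJ)/def2-SVP as the reference, ωB97X-D/def2-SVP//B3LYP-D3(BJ)/def2-SVP gives a barrier, counted from the separated molecules, that is 4.6 kcal/mol higher, in electronic energy in the gas phase.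

Two solvents remain, each treated with two continuum models. For the polar one, at B3LYP-D3(BJ)/def2-SVP, in electronic energy, a conductor-like polarizable continuum model of acetonitrile in place of the gas phase raises the barrier, counted from the separated molecules, by 2.5 kcal/mol, and at B3LYP-D3(BJ)/def2-SVP, in electronic energy, the SMD (solvation model based on density) continuum model of acetonitrile in place of the gas phase raises the barrier, counted from the separated molecules, by 1.8 kcal/mol. For the other, at B3LYP-D3(BJ)/def2-SVP, in electronic energy, a conductor-like polarizable continuum model of toluene in place of the gas phase raises the barrier, counted from the separated molecules, by 1.4 kcal/mol, and at B3LYP-D3(BJ)/def2-SVP, in electronic energy, the SMD (solvation model based on density) continuum model of toluene in place of the gas phase raises the barrier, counted from the separated molecules, by 1.3 kcal/mol.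

The step ends in the ring `CC(C)(C)[c:8]1[cH:4][c:1](Cl)[n:5][o:3]1`, with chlorine on C1 and the tert-butyl group on C8. The geometry's own level gives a reaction energy of -87.4 kcal/mol between the minima at the two ends of the path, in electronic energy at B3LYP-D3(BJ)/def2-SVP in the gas phase. The ring closure has a reaction energy of -93.7 kcal/mol between the minima at the two ends of the path, in electronic energy at ωB97M-V/def2-TZVP//B3LYP-D3(BJ)/def2-SVP in the gas phase.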